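`COc1cccc([C:2](=[CH2:8])/[CH:9]=[CH:7]\[CH3:6])c1`

Question: for the shift of H6 from C6 to C8 in `C=C(/C=C\C)c1cccc(OC)c1`, say which bonds change, where the transition state lies on the path, and how high the barrier is.

Answer. The labelled reaction is `COc1cccc([C:2](=[CH2:8])/[CH:9]=[CH:7]\[CH3:6])c1>>COc1cccc(/[C:2]([CH3:8])=[CH:9]/[CH:7]=[CH2:6])c1`. In the reactant, C2 carries three things: the methoxy-substituted phenyl ring, the terminal methylene C8 by a double bond, and C9 by a single bond. C9 is doubly bonded to C7, and C7 bears the methyl carbon C6, one of whose hydrogens is H6. The methoxy group sits on the ring, away from the reacting atoms, and the ring itself is drawn unchanged on both sides. The chain C8, C2, C9, C7, C6 is thus a diene with a methyl group at one end and a methylene at the other.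

In the product `[CH2:6]=[CH:7]/[CH:9]=[C:2](\[CH3:8])c1cccc(OC)c1`, the former H6 stands on C8, which is now a methyl group, and C6 has become a terminal methylene. So H6-C8 forms and H6-C6 breaks. Along the chain the double bonds move by one position: C6-C7 rises to a double bond, C9-C2 rises to a double bond, C7-C9 drops to a single bond, and C2-C8 drops to a single bond.

Three things are open. Where does H6 stand between its two carbons at each end of the stretch in which the bonds change? Where on that stretch is the transition state, and how far has each of the two bonds to H6 come there? How high is the barrier?

Two conventions come in here: the bond orders are of Wiberg's kind, in the IAO basis, and barriers are counted from the minimum at the reactant end of the path; unless something else is named they are given in electronic energy, in the gas phase, at B3LYP-D3(BJ)/def2-SVP.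

Look at H6 and its two carbon neighbours near the reactant end. 3% into the stretch of the path in which the bonds change, the electronic energy at B3LYP-D3(BJ)/def2-SVP in the gas phase stands at 13.0 kcal/mol above the minimum at the reactant end of the path; H6-C8 is 2.02 Å long (bond order 0.05), H6-C6 is 1.11 Å long (0.90).

The next thing to look for is the top of the path and the position of H6 there. The calculation finds that the transition state lies at 49% of the stretch of the path in which the bonds change, and judged by how far the bond changes have come, the transition state is central. For the two bonds to H6, H6-C6 and H6-C8 are about equally far along at the transition state. As to the shape of the whole profile, the path runs in one stage.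

The height of that top is a barrier in electronic energy above the minimum at the reactant end of the path at B3LYP-D3(BJ)/def2-SVP in the gas phase that comes to 32.2 kcal/mol. With the second functional on the same geometries one obtains a barrier in electronic energy above the minimum at the reactant end of the path at ωB97M-V/def2-TZVP//B3LYP-D3(BJ)/def2-SVP in the gas phase that comes to 36.8 kcal/mol.

Now turn to the product end and look again at the same two distances from H6. 95% into the stretch of the path in which the bonds change, the electronic energy at B3LYP-D3(BJ)/def2-SVP in the gas phase stands at 13.9 kcal/mol above the minimum at the reactant end of the path; H6-C8 is 1.11 Å long (bond order 0.89), H6-C6 is 2.01 Å long (0.06).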